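How does this ether become an aldehyde, and how high is the barrier for that step?

Let us take it slowly and begin with the groups that sit on the reacting atoms in `OC[C:4]([CH2:5][O:6][CH:3]=[CH2:9])=[CH2:8]>>OC[C:4](=[CH2:5])[CH2:8][CH2:9][CH:3]=[O:6]`. On the left side, O6 is an ether oxygen bonded to two carbons. One is C3, which belongs to a vinyl group whose terminal methylene is C9. The other is C5, a methylene bonded to C4. C4 carries a hydroxymethyl group and a double bond to the terminal methylene C8. None of the bonds that change touches the hydroxymethyl group.

Now walk along the atoms in order: C9, C3, O6, C5, C4, C8. This is a chain of six atoms with a double bond at each end and O6-C5 in the middle. On the right side, C9 is bonded to C8, and O6 no longer sits on C5. So C9-C8 forms and O6-C5 breaks. C3-O6 rises to a double bond, which makes C3 the carbon of an aldehyde group, and C5-C4 rises to a double bond. C9-C3 drops to a single bond, and C4-C8 drops to a single bond as well. Read the product along C5, C4, C8, C9, C3, O6 and you again have a chain of six atoms with a double bond at each end. The six bonds named here change in the same step. The calculation places the reacting atoms at the saddle point of that step in a ring of six atoms, with the shape of a boat.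

How high is the barrier, then?

No structure was relaxed in a solvent: each number there rests on single points at the gas-phase geometries and is set against the gas phase; energies are electronic, at B3LYP-D3(BJ)/def2-SVP, the barrier counted from the minimum at the reactant end of the path; 0.5 kcal/mol or less counts as about the same. The step comes out with a barrier of 30.5 kcal/mol in the gas phase. The ring at that saddle point holds C9, C3, O6, C5, C4 and C8. In acetonitrile the conductor-like model lowers the barrier by 1.1 kcal/mol and SMD lowers it by 1.3 kcal/mol. In toluene the conductor-like model lowers the barrier by 0.5 kcal/mol and SMD lowers it by 1.0 kcal/mol: the first counts as about the same as in the gas phase. The hydroxymethyl group on C4 stands outside that ring. In the conductor-like model the barrier comes out 0.6 kcal/mol lower in acetonitrile than in toluene. By charge is meant the IAO charge. The labelled atoms are C3, O6, C5, C4, C8 and C9, the atoms of the drawn chain, and at them C9-C8 forms, O6-C5 breaks, C3-O6 and C5-C4 rise to double bonds, and C9-C3 and C4-C8 drop to single bonds. At the transition state the labelled atoms bear 0.13 e more charge, signs aside, than at the reactant end of the path. Take 100 steps computed alike whose labelled atoms bear over 0.10 e more charge, signs aside, at the transition state: acetonitrile in the conductor-like model lowers the barrier in 64 of them, leaves it about the same in 20 and raises it in 16; this step is among the 64 with the lower barrier; in SMD acetonitrile lowers this step's barrier.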